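`[CH3:7][OH:3].COC(C/[CH:5]=[N:8]/C)OC`

The bonds to be made are H7-C5 and H3-N8, and the bonds to be broken are H7-C7 and O3-H3, in the reaction `[CH3:7][OH:3].COC(C/[CH:5]=[N:8]/C)OC>>[CH2:7]=[O:3].COC(C[CH2:5][NH:8]C)OC`. The step drawn here, read from left to right, is an uncatalysed transfer of two hydrogens from an alcohol to an imine. The alcohol is methanol, `[CH3:7][OH:3]`. Its carbon C7 bears three hydrogens, one of them the named H7, and is joined to O3, which bears the hydroxyl hydrogen H3. The imine is `C/[N:8]=[CH:5]/CC(OC)OC`. Its carbon C5 carries one hydrogen and a methylene group and is joined by a double bond to N8, which carries a methyl group and, as drawn, no hydrogen. The methylene group links C5 to an acetal carbon that bears one hydrogen and two methoxy groups; that carbon and its methoxy groups carry no labels, and none of their bonds is on the list of changes. Neither reactant contains a ring, and neither carries a formal charge. Both transferred hydrogens come from methanol: H7 passes from carbon C7 to carbon C5, and H3 passes from oxygen O3 to nitrogen N8. C7-O3 rises to a double bond, and C5-N8 drops to a single bond. The two unnamed hydrogens on C7 stay in place, as does the methyl group on N8. The products are formaldehyde, `C=O`, and the secondary amine `C[NH:8][CH2:5]CC(OC)OC`, in which C5 now bears two hydrogens and N8 bears a hydrogen. Electronic energies in the gas phase, barriers from the separated molecules; both levels on geometries from B3LYP-D3(BJ)/def2-SVP. At B3LYP-D3(BJ)/def2-SVP this step's barrier is 18.6 kcal/mol, at ωB97M-V/def2-TZVP 29.2 kcal/mol: a move by +10.6 kcal/mol. That move has a median of +10.7 kcal/mol in its class (62 steps computed alike) and runs from +10.3 kcal/mol to +12.0 kcal/mol in eight of ten: this step lies inside that span. In eight of ten or more of these steps the class's median, added to the barrier at B3LYP-D3(BJ)/def2-SVP, gave the barrier at ωB97M-V/def2-TZVP to within 1.3 kcal/mol: on a next step of the class computed alike allow for that much. For this step the sum is 29.3 kcal/mol and the barrier at ωB97M-V/def2-TZVP 29.2 kcal/mol: 0.1 kcal/mol apart, within the allowance; without the median added the miss is 10.6 kcal/mol; this step is one of the 62 steps counted.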